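Here is the step as drawn: `c1(Cl)ccc(cc1)Sc1c(nc(n[c:2]1[Cl:8])C)N1CCN(CC1)C.C1CCC[NH:1]1>>[c:2]1(nc(nc(N2CCN(CC2)C)c1Sc1ccc(Cl)cc1)C)[NH+:1]1CCCC1.[Cl-:8]`. I look at C2. It sits in a six-membered ring with two ring nitrogens, and it bears Cl8. One neighbour of C2 is a ring nitrogen. The other neighbour is a ring carbon that bears a sulfur, and that sulfur carries a benzene ring with a chlorine on it. The next ring carbon along carries a second six-membered ring, bonded through one of its two nitrogens. Now the other partner. N1 is the nitrogen of the pyrrolidine, in a five-membered ring, and it bears one hydrogen. The drawing shows an attack by a neutral amine at a chlorine-bearing heteroaryl carbon. I list the changes. C2-N1 forms. C2-Cl8 breaks. In the product N1 keeps its hydrogen and carries a positive charge, and Cl8 is a chloride ion.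

I have my questions. How long are these two bonds at the transition state? How far has each one changed? Which partner gives up charge? How large is the barrier, and where does the step come out?

I take the lengths, with two references in hand: a C2-Cl8 distance of 1.73 Å at the start of the path and a C2-N1 distance of 1.46 Å at the path's product end. The saddle point shows lengths of 1.86 Å for C2-N1 and 1.82 Å for C2-Cl8 at the saddle. Lengths alone leave the second question open. I need a scale for the bonds: bond orders (Wiberg) and charges were computed with GFN2-xTB. I read a C2-N1 bond order of 0.45 at the transition state and a C2-Cl8 bond order of 0.87.

Now the charge. The pyrrolidine has given up charge at the transition state, and the substrate has taken up charge at the saddle point.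

Now the height of the step: gas-phase electronic energy is meant, counted from the two partners' complex, except where stated. The neural network potential OrbMol v2 yielded both energies and geometries. This step has a barrier of 14.9 kcal/mol. Where does it come out? I get a reaction energy that comes to -11.2 kcal/mol from one end of the path to the other, the products lying together as an ion pair. A single starting conformer lies behind the barrier. The potential mimics ωB97M-V with def2-TZVPD. A shift fitted to DFT on like steps lowered the energy of the saddle point by three tenths of a kcal/mol.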